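`FC(F)(F)O[CH2:4]/[CH:9]=[CH:6]\[CH:1]=[CH2:5]`

A trifluoromethoxy group sits on C4, the methylene carbon at one end of the five-carbon chain in the reaction `FC(F)(F)O[CH2:4]/[CH:9]=[CH:6]\[CH:1]=[CH2:5]>>FC(F)(F)O/[CH:4]=[CH:9]\[CH:6]=[CH:1]/[CH3:5]`. As drawn, from left to right, this step is a [1,5]-sigmatropic hydrogen shift. The reactant is a conjugated diene: C9 and C6 share a double bond, C1 and C5 share another, and C6-C1 joins the two as a single bond. C4 carries two hydrogens, H4 among them, and is bonded to C9 and to the oxygen of the trifluoromethoxy group. That oxygen links C4 to the trifluoromethyl carbon, whose three fluorines lie outside the named atoms. Across the C9-C6 double bond, C4 and C1 stand cis as drawn. At the other end of the chain, C5 is a methylene end with two hydrogens, while C1, C6 and C9 each carry one hydrogen. No substituent sits on any of these four carbons. H4 is bonded to C4 in the reactant and to C5 in the product: the H4-C4 bond breaks and the H4-C5 bond forms. Between these two ends, each chain bond changes its order. C4-C9 rises to a double bond, C9-C6 drops to a single bond, C6-C1 rises to a double bond, and C1-C5 drops to a single bond. New in the product are the methyl group at C5 and the double bonds C4-C9 and C6-C1. C4 now bears the oxygen and one hydrogen; the oxygen and C6 stand cis across C4-C9, as do C9 and C5 across C6-C1. Both barriers count from the reactant at its lowest located minimum, at B3LYP-D3(BJ)/def2-SVP in the gas phase, with geometries and harmonic frequencies of that level; in this class one molecule passes through the saddle point. Zero-point energy is what a molecule's vibrations keep at absolute zero; a barrier takes in its change from starting point to saddle point. In electronic energy 36.2 kcal/mol, with zero-point energy 33.2 kcal/mol: this reaction's correction comes to -3.0 kcal/mol. 610 reactions counted for the class: a median correction of -3.0 kcal/mol, four in five between -3.5 kcal/mol and -2.4 kcal/mol. A margin of 0.6 kcal/mol around the electronic barrier less 3.0 kcal/mol took in at least four in five of these reactions: keep it for a further reaction. Here: 33.2 kcal/mol with the median correction, 33.2 kcal/mol by the calculation: 0.0 kcal/mol apart, inside the margin.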